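What does it cost to bring these two reactants to their transition state? Before any number can answer that, the structures have to be read with care.

`C(/C#CC#C[C@@H](O)CCC#CC#C[C@@H](O)CO)=C/CCCC/C=C\[C:1]#[CH:8].C1CC([N:9]=[N+:3]=[N-:4])CCC1>>C([C@H](O)C#CC#CCC[C@H](O)C#CC#C/C=C\CCCC/C=C\[c:1]1[n:4][n:3][n:9](C2CCCCC2)[cH:8]1)O`

In kind, the step is a cycloaddition of an azide to a terminal alkyne that gives the 1,4-triazole.

Begin with the substrate, a long chain, and ask which part of it is involved. Its reacting atoms are C1 and C8, the two carbons of the terminal triple bond. C8 carries the hydrogen, and C1 carries the alkene of the chain. The other triple bonds and the hydroxyl groups stand unchanged in the product. In the cyclohexyl azide, N9 bears the cyclohexyl ring, N3 is the central nitrogen with a formal positive charge, and N4 is the terminal nitrogen with a formal negative charge.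

What has to happen? C8-N9 forms, and C1-N4 forms. The product has a new five-membered ring of three nitrogen atoms and two carbon atoms. Nothing is drawn as breaking, yet the drawing shows C8-C1, N9-N3 and N3-N4 becoming aromatic bonds of that ring.

A sceptic wants three things settled at the saddle point. Are the two new contacts equally long? How much bonding do they carry? Which partner gives up charge? OrbMol v2 (a neural network potential) provided the energies and geometries. The potential was trained to match ωB97M-V with def2-TZVPD. A small network trained on related steps at the potential's target DFT level corrected both geometries and energies.

Take the distances. C1-N4 in the transition state, 2.16 Å, is longer than C8-N9, 2.11 Å. What yardstick do these lengths need? The product supplies it, with C8-N9 measuring 1.35 Å at the product end of the path and C1-N4 measuring 1.36 Å at the path's product end.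

Distance is one gauge, and a second is needed; here GFN2-xTB provided both the charges and the Wiberg bond orders. The transition state has a C8-N9 bond order of 0.27 at the saddle point and a C1-N4 bond order of 0.26. What of the bonds that exist in the reactants? The same structure has a C8-C1 bond order of 2.50 in the transition structure, an N9-N3 bond order of 1.50 and an N3-N4 bond order of 2.04.

Now the charge. The substrate has given up electron density at the transition state, and the cyclohexyl azide has taken up electron density at the transition state.

Only the energies remain, and they need their terms stated. For what comes next, gas-phase electronic energy is meant, counted from the two partners' complex.

So how high is the step? The calculation shows an activation barrier of 24.3 kcal/mol. And what lies on the far side of it? Against that barrier stands an energy of reaction of -70.3 kcal/mol between the two end minima. One arrangement and conformer of the partners was followed, and a lower one is not ruled out.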